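In `CC[N+:7](=[CH2:8])[O-:3]` an ethyl group sits on N7, which carries the formal positive charge; its neighbours are the methylene end C8 and O3, which carries the formal negative charge. In `CO[CH:6]=[CH2:2]` a methoxy group sits on C6, and the neighbouring C2 is a methylene end. The product as drawn is `CC[N:7]1[CH2:8][C@H:6](OC)[CH2:2][O:3]1`, a five-membered ring that keeps the ethyl group on nitrogen and the methoxy group on carbon. Two bonds form, C8-C6 and O3-C2. C8-N7 drops to a single bond, and C6-C2 drops to a single bond.

As drawn, from left to right, this step is a 1,3-dipolar cycloaddition of a nitrone to an alkene. The saddle point treated here is the exo one, with methoxy as the reference group, and its reacting atoms form a ring of five atoms. How high is the barrier of this step, from which starting point is it counted, and what does the number become at other levels of theory?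

As a convention for what follows, energies are given in electronic energy at ωB97M-V/def2-TZVP//B3LYP-D3(BJ)/def2-SVP in the gas phase and a barrier is counted from the separated molecules, unless something else is named. For this saddle point the calculation gives a barrier of 20.6 kcal/mol above the separated molecules, in electronic energy at ωB97M-V/def2-TZVP//B3LYP-D3(BJ)/def2-SVP in the gas phase.

The two partners also have a complex at the reactant end of the path, and that minimum is a starting point of its own. Taken from there, the same saddle point carries a barrier of 25.2 kcal/mol above the complex of the two partners, in electronic energy at ωB97M-V/def2-TZVP//B3LYP-D3(BJ)/def2-SVP in the gas phase. How far apart do the two zeros lie at the level that supplied the geometries? Counted from the complex of the two partners the barrier in electronic energy at B3LYP-D3(BJ)/def2-SVP in the gas phase is 6.3 kcal/mol higher than counted from the separated molecules. One caution: in a basis of this size each partner borrows the other's basis functions once the two are close, which lowers the complex and the transition state by a few kcal/mol against the separated molecules (basis-set superposition).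

The next question concerns the level of theory. What does each method return for one and the same set of structures? Level after level on the same structures (the saddle point and the minima on both sides, from B3LYP-D3(BJ)/def2-SVP), the barrier in electronic energy above the separated molecules in the gas phase reads 15.8 kcal/mol at B3LYP-D3(BJ)/def2-SVP, 21.3 kcal/mol at B3LYP/6-31G(d), 21.2 kcal/mol at M06-2X/def2-TZVP, 14.4 kcal/mol at PBE0-D3(BJ)/def2-SVP and 20.6 kcal/mol at ωB97M-V/def2-TZVP.

Each method also has a shift of its own relative to the level that supplied the geometries. In the first comparison, set against B3LYP-D3(BJ)/def2-SVP, B3LYP/6-31G(d)//B3LYP-D3(BJ)/def2-SVP raises the barrier, counted from the separated molecules, by 5.5 kcal/mol; both barriers are in electronic energy in the gas phase. In the second, set against B3LYP-D3(BJ)/def2-SVP, M06-2X/def2-TZVP//B3LYP-D3(BJ)/def2-SVP raises the barrier, counted from the separated molecules, by 5.4 kcal/mol; both barriers are in electronic energy in the gas phase. In the third, set against B3LYP-D3(BJ)/def2-SVP, PBE0-D3(BJ)/def2-SVP//B3LYP-D3(BJ)/def2-SVP lowers the barrier, counted from the separated molecules, by 1.4 kcal/mol; both barriers are in electronic energy in the gas phase.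

Where does the step lead? The step shows a -22.1 kcal/mol reaction energy between the minima at the two ends of the path, in electronic energy at ωB97M-V/def2-TZVP//B3LYP-D3(BJ)/def2-SVP in the gas phase. The same path has a -16.9 kcal/mol reaction energy between the minima at the two ends of the path, in electronic energy at B3LYP-D3(BJ)/def2-SVP in the gas phase.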